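`N1(CC)C(CC(c2c[c:2]([CH3:1])[c:7]([cH:5]c21)-[c:8]1[cH:3]c(cc[c:6]1OC(F)(F)F)[C@@H](CC(=O)O)C)(C)C)=O`
`s1c(NS(=O)(c2cc(c(cc2)O[c:11]2cnc([cH:9][c:13]2-[c:15]2[n:16]([CH3:10])nc[cH:12]2)C(F)(F)F)C#N)=O)ncc1Cl`
`C[c:18]1[c:22](-[n:21]2[c:19](cc([c:23]2C(F)(F)F)C(O)=O)[CH3:20])[cH:17]cc(c1Cl)Cl`

Start with the rings and the bond between them. Here a benzene ring fused to a lactam ring carries a second benzene ring, and a single bond between C7 and C8 joins the two aromatic rings: `N1(CC)C(CC(c2c[c:2]([CH3:1])[c:7]([cH:5]c21)-[c:8]1[cH:3]c(cc[c:6]1OC(F)(F)F)[C@@H](CC(=O)O)C)(C)C)=O`, molecule A. In the lactam ring, the nitrogen bears an ethyl group and sits next to a carbonyl carbon, and another ring carbon holds a pair of methyl groups. On the second benzene ring, the carbon after C3 holds a branched side chain ending in a carboxylic acid. The source of both geometries and energies is a neural network potential named OrbMol v2. What flanks C7-C8? Of the four atoms beside the axis of molecule A, C5 bears a hydrogen, C2 bears a methyl group, C3 bears a hydrogen and C6 bears an ether oxygen.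

Now look at a pyridine ring joined through C13 to C15 of a pyrazole ring: `s1c(NS(=O)(c2cc(c(cc2)O[c:11]2cnc([cH:9][c:13]2-[c:15]2[n:16]([CH3:10])nc[cH:12]2)C(F)(F)F)C#N)=O)ncc1Cl`, molecule B. A trifluoromethyl group sits on the pyridine carbon between C9 and the ring nitrogen. An ether link runs from the pyridine ring to a benzene ring, which holds a nitrile group and a sulfonamide ending in a chlorothiazole ring. What surrounds the bond this time? Around C15-C13 of molecule B, C11 bears an ether oxygen, C9 bears a hydrogen, N16 bears a methyl group and C12 bears a hydrogen.

Your last pair of rings is a benzene ring and a pyrrole ring, joined through C22 and the ring nitrogen N21: `C[c:18]1[c:22](-[n:21]2[c:19](cc([c:23]2C(F)(F)F)C(O)=O)[CH3:20])[cH:17]cc(c1Cl)Cl`, molecule C. The benzene ring holds a pair of chlorine atoms on neighbouring carbons, the first of them beside C18. The pyrrole ring holds a carboxylic acid on the carbon beside C23. And the flanking groups? Around N21-C22 of molecule C, C19 bears a methyl group, C23 bears a trifluoromethyl group, C18 bears a methyl group and C17 bears a hydrogen.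

You now have all the rings and their neighbouring groups in front of you. In each the step is a biaryl-type turn through the plane. Keep your eye on the named atoms as each axis turns. The molecules differ in more than the groups beside the axis. How do the barriers rank? The potential was built to copy ωB97M-V/def2-TZVPD.

Take the drawings in turn, beginning with the first. Which atoms meet? At the saddle point C2 of molecule A faces C3 and C5 faces C6. At the transition state the twist about C7-C8 of molecule A comes to 3°; it is about 75° before the turn and about 65° after the turn. At the saddle point, where C2 of molecule A meets C3, H1···H3 is down to 1.90 Å. Barriers count from the first minimum, as gas-phase electronic energy. The calculation returns a 13.4 kcal/mol barrier for molecule A. A single starting conformer stands behind each barrier. The end of molecule A lies at 0.7 kcal/mol against the start, which counts as level.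

And in the second drawing? In the flat form of molecule B N16 lines up with C9, and C12 with C11. The twist about C15-C13 of molecule B reads 2° in the transition structure, against about 45° before the turn and about 50° after the turn. Where N16 of molecule B passes C9, the nearest approach is H10···H9 at 2.06 Å. Next you meet a 4.9 kcal/mol barrier for molecule B. The second minimum of molecule B sits 1.5 kcal/mol above the first.

What about the third? Going through the plane brings C19 of molecule C past C17 and C23 past C18. The angle between the two ring planes of molecule C reads 22° in the transition structure, against about 80° before the turn and about 85° after the turn. Where C19 of molecule C passes C17, H20···H17 closes to 1.97 Å at the saddle point. The last entry is a saddle point 39.4 kcal/mol above the start for molecule C. End minus start of molecule C is 0.0 kcal/mol, too little to call one the lower. Each molecule has a single located saddle point here, and more may exist.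

Now set the values side by side and return to your question. Ranked by rising barrier: molecule B, molecule A, molecule C.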